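I start with what hangs on the ring. `CC(=O)OCc1ccc(-[c:3]2[n:5][s:9][c:6](=O)[o:4]2)s1>>CC(=O)OCc1ccc([C:3]#[N+:5][S-:9])s1.O=[C:6]=[O:4]`. C3, N5, S9, C6 and O4 make a five-membered ring. C3 carries a thiophene ring, and that thiophene carries an acetoxymethyl group. C6 carries an exocyclic carbonyl oxygen. O4 is bonded to C3 and C6. S9 is bonded to N5 and C6. The step drawn here, read from left to right, is a loss of carbon dioxide from a 1,3,4-oxathiazol-2-one to a nitrile sulfide. Two bonds break: C3-O4 and S9-C6. C3-N5 rises to a triple bond, and C6-O4 rises to a double bond. So `CC(=O)OCc1ccc(C#[N+][S-])s1` keeps the thiophene, and `O=C=O` leaves.

What should one expect from these structures? The forecaster reasoned that C3-O4 would be stiff, with the O4 lone pair delocalised toward the carbon-nitrogen double bond. It thought that this bond would carry partial double-bond character. S9-C6 should be long and weak, a large soft sulfur joined to a carbonyl carbon. The carbonyl should take up electron density as that bond stretched. So S9-C6 should lengthen first, with C3-O4 following. The forecaster concluded that the path would run in a single stage. The forecaster judged that stable carbon dioxide and a reactive dipole would offset the stability of the ring, so the transition state should sit central. The forecaster reasoned that the step would need heating, and it guessed a barrier from that.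

Now I need energies. The level is B3LYP-D3(BJ)/def2-SVP in the gas phase and the energies are given in electronic energy, unless something else is named; a barrier is counted from the minimum at the reactant end of the path. Charges are IAO charges and bond orders are Wiberg bond orders in the IAO basis.

I fix on C3-O4 and S9-C6. In the calculation, at 27% of the stretch of the path in which the bonds change the electronic energy at B3LYP-D3(BJ)/def2-SVP in the gas phase is 26.2 kcal/mol above the minimum at the reactant end of the path, with C3-O4 at 1.77 Å (bond order 0.62), S9-C6 at 2.02 Å (0.77). Where does the transition state lie? The transition state comes at 49% of the stretch of the path in which the bonds change. The blind forecast that the transition state would be central does not hold: judged by how far the bond changes have come at the transition state, 62% on average (under 40% early, over 60% late), the transition state is late; the per cent of the stretch says where it lies on the way, which is another measure. Then C3-O4 and S9-C6 once more: at 50% of the stretch of the path in which the bonds change the electronic energy at B3LYP-D3(BJ)/def2-SVP in the gas phase is 34.0 kcal/mol above the minimum at the reactant end of the path, with C3-O4 at 2.05 Å (bond order 0.26), S9-C6 at 2.22 Å (0.50). At 50% of that stretch the path is not yet at its end: the energy there lies 26.2 kcal/mol above the minimum at the product end of the path. The path has a reaction energy of 7.8 kcal/mol in electronic energy between the minima at the two ends of the path at B3LYP-D3(BJ)/def2-SVP in the gas phase.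

How high is the climb? The calculation gives a barrier in electronic energy above the minimum at the reactant end of the path at ωB97M-V/def2-TZVP//B3LYP-D3(BJ)/def2-SVP in the gas phase that comes to 42.3 kcal/mol. Beside it stands a barrier in electronic energy above the minimum at the reactant end of the path at B3LYP-D3(BJ)/def2-SVP in the gas phase that comes to 34.0 kcal/mol. The blind forecast of 32.0 kcal/mol for the barrier in electronic energy above the minimum at the reactant end of the path at B3LYP-D3(BJ)/def2-SVP in the gas phase lies 2.0 kcal/mol under the calculated value and counts as a hit.

Do C3-O4 and S9-C6 change together or one after the other? The blind forecast that S9-C6 would change before C3-O4 along the path does not hold: along the path S9-C6 lags behind C3-O4. Now I check each bond on its own. C3-O4 reaches half of its change at 33% of the stretch of the path in which the bonds change, and S9-C6 reaches half of its change at 49% of that stretch.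

And the shape of the path? The blind forecast that the path would run in one stage holds: the path has a single stage. With the geometries unchanged, a better level, ωB97M-V/def2-TZVP, gives this step a reaction energy of +17.9 kcal/mol.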